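Exam question: for the step `CC(=O)N1[CH2:9][CH:5]=[C:7](c2ccc(Cl)cc2)[CH2:1]1>>CC(=O)n1[cH:9][cH:5][c:7](-c2ccc(Cl)cc2)[cH:1]1.[H][H]`, how high is the barrier and what does the transition state look like?

The forecaster's first thought was that C1 and C9 would shed their hydrogens as one event, with a second double bond opening in the ring. The step drawn here, read from left to right, is a loss of dihydrogen from a five-membered ring (a 1,4-elimination across the ring).

The drawing gives the frame of the answer. The ring holds five atoms: the nitrogen, C9, C5, C7 and C1. The nitrogen carries an acetyl group, and C7 carries a chlorophenyl group. C9 bears H9 and C1 bears H1, and these two methylene carbons flank the nitrogen. The other path around the ring between them runs through C5 and C7. H9-H1 forms, and H9-C9 and C1-H1 break. In the drawn product C9-C5 and C7-C1 gain double-bond character, and C5-C7 drops to a single bond. Neither the acetyl group nor the chlorophenyl group gains or loses a bond in the drawn step.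

The forecaster reasoned that the substituents should matter only modestly. It thought the acetyl group would hold the nitrogen lone pair and so would do little to ease the barrier. The forecaster judged that the chlorophenyl group would be conjugated with the forming ring but would stay remote from the breaking bonds. The forecaster argued that the new ring and the release of a small, stable molecule would drive the step. Yet it reasoned that two strong carbon-hydrogen bonds would have to stretch before the weak new contact between the hydrogens could compensate. The forecaster concluded that this stretching would set the height of the barrier. At the transition state H9-C9 should be clearly elongated. H9-H1 should be well along toward its final length and still stretched. The forecaster assumed that breaking and forming would stay balanced, so the transition state should sit centrally between reactant and product.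

Now the energy, for which the level is ωB97X-D/def2-TZVP//B3LYP-D3(BJ)/def2-SVP in the gas phase, the energies are given in electronic energy and a barrier is counted from the reactant at its lowest located minimum, unless something else is named. The height of the climb comes out as a 62.6 kcal/mol barrier at ωB97X-D/def2-TZVP//B3LYP-D3(BJ)/def2-SVP in the gas phase, in electronic energy, above the reactant at its lowest located minimum. The blind forecast of 44.0 kcal/mol for the barrier in electronic energy above the reactant at its lowest located minimum at ωB97X-D/def2-TZVP//B3LYP-D3(BJ)/def2-SVP in the gas phase turned out 18.6 kcal/mol too low. For the step as a whole the calculation gives an 18.5 kcal/mol reaction energy at ωB97X-D/def2-TZVP//B3LYP-D3(BJ)/def2-SVP in the gas phase, in electronic energy, between the separate, relaxed molecules of the two sides.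

The saddle point itself has a single imaginary frequency of 1690i cm-1, and the path runs in one stage. Take the bond from C9 to its hydrogen next. The optimised structures have H9-C9 measuring 1.11 Å at the reactant end of the path and H9-C9 measuring 1.53 Å at the transition state. The forecast of 1.45 Å for H9-C9 turned out 0.08 Å too short, which counts as a hit. The matching bond on the other side of the ring has C1-H1 measuring 1.11 Å at the reactant end of the path and C1-H1 measuring 1.49 Å at the transition state. H9-C9 at the transition state, 1.53 Å, is longer than C1-H1, 1.49 Å. The new bond between the hydrogens runs to H9-H1 measuring 0.76 Å at the product end of the path, and the saddle point has H9-H1 measuring 1.09 Å at the transition state. The forecast of 1.05 Å for H9-H1 turned out 0.04 Å too short, which counts as a hit.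

Lengths give one view of the saddle point, and bond orders give another: charges are IAO charges and bond orders are Wiberg bond orders in the IAO basis, at B3LYP-D3(BJ)/def2-SVP. The three bonds to hydrogen stand at a bond order of 0.41 for H9-H1 at the transition state, a bond order of 0.46 for H9-C9 and a bond order of 0.48 for C1-H1. Inside the ring the calculation has a bond order of 1.25 for C9-C5, a bond order of 1.20 for C7-C1 and a bond order of 1.55 for C5-C7.

Next come the charges on the two departing hydrogens. The first of them goes with a charge of 0.13 e on H9 at the reactant end of the path and a charge of -0.01 e on H9 at the transition state. The second goes with a charge of 0.14 e on H1 at the reactant end of the path and a charge of 0.00 e on H1 at the transition state. The carbons they leave have a charge of -0.13 e on C9 at the reactant end of the path and a charge of -0.09 e on C9 at the transition state, and on the other side a charge of -0.14 e on C1 at the reactant end of the path and a charge of -0.08 e on C1 at the transition state.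

How is the motion at the saddle point shared out? H9-H1 makes up 56% of the stretching of the three forming and breaking bonds in the imaginary mode, and H9-C9 makes up 22% of the stretching of the three forming and breaking bonds in the imaginary mode. Likewise, C1-H1 makes up 22% of the stretching of the three forming and breaking bonds in the imaginary mode.

How far has each bond come? H9-H1 has made 41% of its change in bond order at the transition state. H9-C9 has made 50% of its change in bond order, and C1-H1 has made 48% of its change in bond order. H9-C9 and C1-H1 are about equally far along at the transition state, and along the path H9-C9 and C1-H1 change together. On average the three forming and breaking bonds stand at 46% of their change in bond order at the transition state. As for the place of the saddle point on the path, the blind forecast that the transition state would be central holds: the saddle point is central.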